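`O=c1o[cH:6][cH:2][c:1](-c2ccccc2)[cH:5]1.[CH:9]#[CH:4]>>O=C1O[C@@H:6]2[CH:2]=[C:1](c3ccccc3)[C@H:5]1[CH:9]=[CH:4]2`

`O=c1o[cH:6][cH:2][c:1](-c2ccccc2)[cH:5]1.OC[C:9]#[CH:4]>>O=C1O[C@H:6]2[CH:2]=[C:1](c3ccccc3)[C@@H:5]1[C:9](CO)=[CH:4]2`

As drawn, from left to right, either reaction is a Diels-Alder reaction of a 2-pyrone with an alkyne.

Both reactions use the same pyrone, `O=c1[cH:5][c:1](-c2ccccc2)[cH:2][cH:6]o1`: a six-membered ring of five carbons and one oxygen, with a carbonyl group on the carbon beside the ring oxygen and a phenyl group on C1. Going round the ring from that oxygen, one meets C6, C2, C1 and C5, and C5 is bonded back to the carbonyl carbon. The partner in the hydrogen member is acetylene, `[CH:9]#[CH:4]`, and in the hydroxymethyl member it is propargyl alcohol, `[CH:4]#[C:9]CO`; in each, C9 and C4 are the two carbons of the triple bond.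

In both members two bonds form, C5-C9 and C6-C4, and no bond breaks as drawn. C5-C1 and C2-C6 drop to single bonds, C1-C2 rises to a double bond, and C9-C4 drops from a triple bond to a double bond.

The one group that changes stands on C9: a hydrogen in the hydrogen member, a hydroxymethyl group in the hydroxymethyl member. C9 is itself a reacting atom, one that gains a bond, and C4 carries a hydrogen in both members.

Each product is a bridged bicyclic lactone, `O=C1O[C@H:6]2[CH:4]=[CH:9][C@@H:5]1[C:1](c1ccccc1)=[CH:2]2` for the hydrogen member and `O=C1O[C@@H:6]2[CH:4]=[C:9](CO)[C@H:5]1[C:1](c1ccccc1)=[CH:2]2` for the hydroxymethyl member. C5 and C6 are its bridgeheads, joined by three bridges of two atoms each: the carbonyl carbon with the ring oxygen, C2 with C1, and C4 with C9.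

No lower barrier is named where the two lie within 1.0 kcal/mol; for either member a barrier is the height above the separated molecules; the energies in both media rest on the geometries optimised in the gas phase; the numbers compared are electronic energies at B3LYP-D3(BJ)/def2-SVP. In the gas phase one finds a barrier of 18.9 kcal/mol for the hydrogen member and of 16.9 kcal/mol for the hydroxymethyl member: the two lie 2.0 kcal/mol apart, and the hydroxymethyl member has the lower barrier. The hydrogen member comes to a barrier of 19.4 kcal/mol in a conductor-like polarizable continuum model of toluene, the hydroxymethyl member to one of 17.4 kcal/mol; the hydroxymethyl member's is the lower by 2.0 kcal/mol. From the gas phase to the conductor-like model of toluene the hydrogen member's barrier moves by +0.5 kcal/mol and the hydroxymethyl member's by +0.5 kcal/mol: taken as the hydroxymethyl member's barrier less the hydrogen member's, the gap is -2.0 kcal/mol before the change and after, the same to the tenth. Across 533 counted pairs of 315 reactions in this class, the sizes of the moves have these medians: 0.7 kcal/mol for a barrier, 0.2 kcal/mol for a gap; for eight of ten gaps the move is 0.5 kcal/mol or less; 344 of the pairs have a gap that is called in the gas phase: in the conductor-like model of toluene the order is kept in 320 of these, turned round in none and too close to call in 24; this pair is one of those counted. Turning to a further pair of the class, carry the gap over from the gas phase to the conductor-like model of toluene unchanged and allow 0.5 kcal/mol, which covers eight cases of ten; the barriers themselves move at least twice as far: 0.7 kcal/mol in the median against 0.2 kcal/mol; none of these numbers says how accurate the continuum model is. Worked on this pair: a move of 0.0 kcal/mol, within the allowance of 0.5 kcal/mol; the hydroxymethyl member has the lower barrier in the gas phase and in the conductor-like model of toluene alike: the order holds.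

How often such an estimate holds was counted on some computed cases of the class; for further cases it may hold less often.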